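First, the structures as drawn: `[n:7]1cc(-c2c(OC)cccc2OC)nc(n1)N(C)Cc1nc(c(s1)C)C.[CH3:3][Br:4]>>c1cc(OC)c(-c2c[n+:7](nc(N(Cc3sc(c(C)n3)C)C)n2)[CH3:3])c(c1)OC.[Br-:4]`. The forecaster thought at once of a single step in which a ring nitrogen would strike the methyl carbon and drive out bromide. What happens here is a substitution of halide by the ring nitrogen of a pyridine-type heteroarene.

On the left stand two neutral molecules; on the right stand a ring cation and a bromide anion. In the substrate, N7 belongs to a six-membered ring with three nitrogens, and its neighbours are a ring carbon bearing hydrogen and another ring nitrogen. That ring also carries a phenyl ring with two methoxy groups. On a further ring carbon sits an amino nitrogen with a methyl group and a methylene, and the methylene links to a five-membered ring of sulfur and nitrogen with two methyl groups of its own. In the bromomethane, C3 carries three hydrogens and Br4. N7-C3 forms and C3-Br4 breaks.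

The forecaster reasoned that separating charge between two neutral partners would be paid for only by attraction within the new ion pair. It reasoned that N7 should be a poor donor because the ring holds three electronegative nitrogens. The forecaster argued that the lone pair of N7 would sit in an orbital of high s character. The forecaster expected some help from the amino group, but mistakenly pictured it pushing electrons through the ring toward N7, which lies meta to that group and so, unlike the other two ring nitrogens, gets no direct resonance donation. It also expected the dimethoxyaryl and thiazole groups to ease the emerging cation. The forecaster judged N7 to be open to attack and the methyl group to be small. The forecaster concluded that the barrier should lie somewhat above that of a simple pyridine. The forecaster reasoned that a weak nucleophile and a departing bromide would demand strong stretching of C3-Br4. It expected the forming N7-C3 bond to stay clearly longer than a finished bond.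

OrbMol v2 (a neural network potential) yielded both energies and geometries. Throughout, the scale is gas-phase free energy (low modes treated after Grimme, 1 atm and 298 K), from the partners' complex, if nothing else is said. For this displacement the calculation arrives at a barrier that comes to 30.2 kcal/mol. The blind forecast of 25.0 kcal/mol for the barrier came out 5.2 kcal/mol too low. The barrier belongs to a single starting conformer.

Now the two changing bonds. GFN2-xTB gave both the charges and the Wiberg bond orders. The saddle point shows an N7-C3 bond order of 0.39 at the saddle point beside a C3-Br4 bond order of 0.53.

The carbon-bromine bond comes up for measuring here. The reactant bromomethane has C3-Br4 measuring 1.94 Å at the path's reactant end, against a C3-Br4 distance of 2.46 Å in the transition structure. The forecast of 2.48 Å for C3-Br4 proved 0.02 Å too long.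

The new bond comes next. The product shows N7-C3 of length 1.47 Å at the product end of the path, and the computed saddle point shows an N7-C3 distance of 1.93 Å in the transition state. The guess of 2.00 Å for N7-C3 turned out 0.07 Å too long. The potential aims to copy ωB97M-V in def2-TZVPD.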